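`CCO[C:6](=[CH2:4])[CH2:9][S:8][C:3]#[N:2]>>CCO[C:6]([CH2:4][N:2]=[C:3]=[S:8])=[CH2:9]`

`O=C[C:6](=[CH2:4])[CH2:9][S:8][C:3]#[N:2]>>O=C[C:6]([CH2:4][N:2]=[C:3]=[S:8])=[CH2:9]`

The pair shown is made of two reactions of a single class: from left to right as drawn, a [3,3]-sigmatropic rearrangement of an allylic cyanate or thiocyanate to an isocyanate or isothiocyanate each time.

The single change between the two structures is the group on C6: an ethoxy group in the ethoxy member, a formyl group in the formyl member. On the left-hand side of each reaction stands the thiocyanate, in which C9 carries S8, S8 carries the cyano carbon C3, and C6 is double-bonded to the terminal methylene carbon C4. On the right-hand side stands the isothiocyanate. The bond changes are the same in both members: N2-C4 forms and S8-C9 breaks. C3-S8 rises to a double bond, C9-C6 rises to a double bond, and C6-C4 drops to a single bond, while N2-C3, triple on the left-hand side, is double on the right-hand side. On each side of both reactions the changed group sits on C6, an atom with two of these carbon-carbon bonds, and next to C4 and C9, the carbons of the bond that forms and the bond that breaks.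

The four reaction energies are computed at B3LYP-D3(BJ)/def2-SVP for the gas phase; structures are not part of the comparison: reactants and products are those of B3LYP-D3(BJ)/def2-SVP, and so are the harmonic frequencies; one definition serves both members: right-hand side less left-hand side, taken between the reactant and the product, each at its lowest located minimum; two reaction energies within 1.0 kcal/mol of each other are too close to call; otherwise the more negative one is named as the lower; the zero-point-corrected energy of a molecule is its electronic energy together with what its harmonic vibrations hold at absolute zero.

Taken in electronic energy, the reaction energy is -12.6 kcal/mol in the ethoxy member's case and -10.1 kcal/mol in the formyl member's: a difference of 2.5 kcal/mol, and the ethoxy member lies lower.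

The ethoxy member has a reaction energy of -11.5 kcal/mol in the zero-point-corrected energy, the formyl member one of -9.2 kcal/mol, so that the ethoxy member lies 2.3 kcal/mol lower.

Run the formyl member's reaction forwards and the ethoxy member's backwards, on paper: the energy of that exchange is the formyl member's reaction energy less the ethoxy member's.

The shifts from electronic energy to the zero-point-corrected energy are +1.1 kcal/mol (the ethoxy member) and +0.9 kcal/mol (the formyl member); the difference reads +2.5 kcal/mol in electronic energy and +2.3 kcal/mol in the zero-point-corrected energy and so changes by 0.2 kcal/mol.

From 147 reactions of this class 205 pairs were formed and counted: the median shift of a reaction energy is 0.4 kcal/mol in size, the median change of a difference 0.2 kcal/mol; eight in ten differences change by 0.4 kcal/mol or less; ranking is possible in electronic energy for 151 pairs: in the zero-point-corrected energy the ranking comes out the same in 148, opposite in none, too close to call in 3; this pair was itself counted.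

For a pair of the class that was not counted, the difference in the zero-point-corrected energy can be put equal to the one in electronic energy, a rule that is off by 0.4 kcal/mol or less eight times out of ten; the lower member stays the lower in 148 of 151 pairs that can be ranked; for a single reaction energy the median shift is 0.4 kcal/mol, two times the difference's 0.2 kcal/mol or more; the 0.4 kcal/mol reflects how the differences scatter, not how accurate the harmonic treatment is.

Held against that rule, this pair's difference changes by 0.2 kcal/mol, within the rule's 0.4 kcal/mol; the ranking is the same both times: the ethoxy member lies lower in electronic energy and in the zero-point-corrected energy.

How often such an estimate holds was counted on some computed cases of the class; for further cases it may hold less often.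

The electronic reaction energies are better taken from ωB97M-V/def2-TZVP, which on the same geometries gives -5.1 kcal/mol for the ethoxy member and -1.9 kcal/mol for the formyl member.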